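Which groups sit on the reacting atoms as drawn? The reaction is `CC(=O)[C:3]#[N+:8][N-:5]C.N#C[C:6]#[CH:7]>>CC(=O)[c:3]1[n:8][n:5](C)[cH:7][c:6]1C#N`. C3 carries an acetyl group and N5 a methyl group; in the other reactant, C6 carries a cyano group and C7 a hydrogen.

As drawn, from left to right, this step is a 1,3-dipolar cycloaddition of a nitrile imine to an alkyne.

What is each molecule? The nitrile imine `C[N-:5][N+:8]#[C:3]C(C)=O` is an open chain in which C3 is triple-bonded to N8 and N8 is singly bonded to N5, with a formal positive charge on N8 and a formal negative charge on N5. The alkyne `[CH:7]#[C:6]C#N` has its triple bond between C6 and C7, and C7 is the chain end. The product `CC(=O)[c:3]1[n:8][n:5](C)[cH:7][c:6]1C#N` is a single molecule without formal charges, built on a five-membered ring of C3, N8, N5, C7 and C6.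

Which bonds are new, and which are gone? Two bonds form: C3-C6 joins the acetyl-bearing carbon to the cyano-bearing carbon, and N5-C7 joins the methyl-bearing nitrogen to the hydrogen-bearing carbon. C3-N8 and C6-C7 are triple bonds on the reactant side and ring bonds on the product side.

The energies are electronic, in the gas phase; by reaction energy is meant the difference between the separate, relaxed molecules of the two sides; the two levels differ in how the energy is computed, not in the structures: the geometries are those of B3LYP-D3(BJ)/def2-SVP.

The reaction energy of this step is -106.9 kcal/mol at B3LYP/def2-SVP, -113.4 kcal/mol at B3LYP-D3(BJ)/def2-SVP: a shift of -6.5 kcal/mol.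

Among the 384 steps counted for this class, the median shift is -7.7 kcal/mol, with eight of ten between -9.7 kcal/mol and -5.3 kcal/mol; this step, one of those counted, lies inside that span.

On a further step of the class, its reaction energy at B3LYP/def2-SVP less 7.7 kcal/mol stands for the one at B3LYP-D3(BJ)/def2-SVP, allowing 2.4 kcal/mol, as far as that span reaches from the median; such a margin covers the move from one level to the other and says nothing of the error left at the second.

This step by the rule: -106.9 kcal/mol less 7.7 kcal/mol comes to -114.6 kcal/mol, where B3LYP-D3(BJ)/def2-SVP gives -113.4 kcal/mol; the difference, 1.2 kcal/mol, is inside the margin.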